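A vinyl group on one partner, a formyl group and a chlorine on the other: these are what sit on or next to the reacting atoms of `C=C[C:3]#[N+:6][O-:2].O=C/[CH:1]=[CH:7]/Cl>>C=C[C:3]1=[N:6][O:2][C@@H:1](C=O)[C@@H:7]1Cl`. As drawn, from left to right, this step is a 1,3-dipolar cycloaddition of a nitrile oxide to an alkene.

What is each molecule? The nitrile oxide `C=C[C:3]#[N+:6][O-:2]` offers a chain of three reacting atoms: C3, N6 and O2. C3 is triple-bonded to N6 and bears the vinyl group. N6 carries a formal positive charge and O2 a formal negative charge. The alkene `O=C/[CH:1]=[CH:7]/Cl` has its double bond between C1 and C7. C1 bears one hydrogen and the formyl group, C7 bears one hydrogen and the chlorine, and these two substituents are drawn trans across the double bond.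

Which atoms meet? The ends of the chain meet the two alkene carbons: C3 meets C7, the carbon that bears the chlorine, and O2 meets C1, the carbon that bears the formyl group.

Which bonds change? Two bonds form, C3-C7 and O2-C1. C7-C1 drops to a single bond. C3-N6, a triple bond in the nitrile oxide, becomes a double bond. N6-O2 is drawn as a single bond on both sides of the arrow.

What is new in the product `C=C[C:3]1=[N:6][O:2][C@@H:1](C=O)[C@@H:7]1Cl`? The two new bonds close a five-membered ring of carbon, nitrogen and oxygen atoms. N6 and O2 now carry no formal charge. C1 and C7 are now stereocentres, with the formyl group on C1 and the chlorine on C7, and the vinyl group stays on C3.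

What shape does the transition state have? At the saddle point the reacting atoms form a ring of five atoms, and the formyl group's carbonyl is s-cis to the reacting C7-C1 double bond.

Barriers from the separated molecules, in electronic energy, in the gas phase, on geometries optimised at B3LYP-D3(BJ)/def2-SVP. From B3LYP/def2-SVP to B3LYP-D3(BJ)/def2-SVP this step's barrier goes from 15.7 kcal/mol to 8.2 kcal/mol: by -7.5 kcal/mol. That move has a median of -7.7 kcal/mol in its class (1,453 steps computed alike) and runs from -9.1 kcal/mol to -6.3 kcal/mol in eight of ten: this step lies inside that span. In eight of ten or more of these steps the class's median, added to the barrier at B3LYP/def2-SVP, gave the barrier at B3LYP-D3(BJ)/def2-SVP to within 1.4 kcal/mol: on a next step of the class computed alike allow for that much. For this step too the sum came within the allowance: 8.0 kcal/mol, 0.2 kcal/mol from its barrier at B3LYP-D3(BJ)/def2-SVP.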